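How high is the barrier of the one elementary step below? The reaction is `[C@H]1(O[C@@H]([C@H]([C@H](O)[C@H]1O)OC(C)=O)COC=O)O[C@@H]1OC=C(C(OC)=O)[C@H]2[C@@H](C[C@@:2]([C@@H]12)([CH3:6])[O:5][C:1](C)=[O:8])O>>[C@H]1(O[C@H]2[C@H](O)[C@H]([C@@H]([C@@H](COC=O)O2)OC(=O)C)O)[C@@H]2[C:2](C[C@@H](O)[C@@H]2C(C(OC)=O)=CO1)=[CH2:6].C[C:1](=[O:5])[OH:8]`. This is a loss of acetic acid from an acetate.

In the reactant, C2 is a ring carbon that carries no hydrogen. Its substituents are the methyl carbon C6 and the acetate oxygen O5, and its two remaining neighbours are a ring methylene carbon and a ring methine carbon. O5 is bonded to C1, and C1 carries the carbonyl oxygen O8. In the products, C2 is doubly bonded to C6, now a terminal methylene group, and acetic acid has departed with the former H6 on O8. One bond forms and two break: O8-H6 forms, while C2-O5 and C6-H6 break. On the drawn structures, C2-C6 becomes a double bond, O5-C1 rises to a double bond and C1-O8 becomes single.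

In what follows, the bond orders are Wiberg's, taken from GFN2-xTB. The open questions concern the transition state. Where does H6 stand between C6 and O8? How much of the C2-O5 bond remains there? And do the two carbon-oxygen bonds of the acetate unit differ from each other?

The optimised reactant has a C2-O5 length of 1.46 Å at the reactant end and a C6-H6 distance of 1.09 Å at the path's reactant end. Acetic acid on the product side has O8-H6 measuring 0.98 Å in the path's last minimum. The saddle point shows lengths of 1.41 Å for O8-H6 and 2.19 Å for C2-O5 and 1.25 Å for C6-H6. Bond orders describe the same structure: it has a bond order of 0.28 for O8-H6, a bond order of 0.22 for C2-O5 and a bond order of 0.53 for C6-H6. The acetate unit carries a bond order of 1.44 for C1-O8 and a bond order of 1.48 for O5-C1. The carbon-carbon bond outside the ring carries a bond order of 1.37 for C2-C6.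

Now the height of the step. Behind energies and coordinates stands OrbMol v2, a neural network potential. The potential stands in for ωB97M-V with def2-TZVPD. The electronic energies were corrected by a small network trained on similar steps at the potential's target DFT level. Throughout, counting starts at the reactant-side minimum, with gas-phase free energy (298 K and 1 atm, Grimme's treatment of low modes). The step costs a barrier of 41.7 kcal/mol. Where does the step finish? For its overall balance, the calculation finds a reaction energy that comes to 5.9 kcal/mol between the path's two minima, the products staying together as one complex. The barrier belongs to a single starting conformer. The correction enters the electronic energy only, and the thermal terms are the potential's own.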